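Notes for myself on one step. The forecaster could see the structures, the bonds that change, the level and the medium. It could see no energy, no length, no bond order and no charge from the calculation.

The step as drawn is `C[Si](C)(C)O[C:7](=[CH2:3])[O:9][CH2:8]/[CH:1]=[CH:4]/C#N>>C[Si](C)(C)O[C:7]([CH2:3][C@@H:4](C#N)[CH:1]=[CH2:8])=[O:9]`.

As drawn, from left to right, this step is a Claisen-type [3,3]-sigmatropic rearrangement of an allyl vinyl or allyl aryl ether, sulfide or amine.

Reading the drawing from the left: a siloxy group stands on C7, and C7 is double-bonded to the methylene carbon C3. C7 also holds O9, O9 holds C8, C8 is joined to C1, and C1 is double-bonded to C4, which bears the cyano group. So C3, C7, O9, C8, C1 and C4 make a chain of six atoms, and the step joins its two ends. C3-C4 forms and O9-C8 breaks. Along the same chain C7-O9 rises to a double bond and C3-C7 drops to a single bond, while C8-C1 rises to a double bond and C1-C4 drops to a single bond. On the right, C7 is a carbonyl carbon that keeps its siloxy group, and C4 bears the cyano group, C3 and a vinyl group made of C1 and C8.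

The forecaster reasoned that the siloxy group on C7 would leave C3 strongly nucleophilic. It reasoned that the cyano group on C4 would make that alkene a good acceptor. The forecaster pictured charge flowing from the fragment around C3 toward the cyano-bearing carbon. The forecaster argued that this polar pull would bring the barrier below that of a plain allyl vinyl ether rearrangement. It thought that the cyano group would resist any allyl-cation looseness at C8. So the forecaster expected C3-C4 to be fairly well along at the transition state and O9-C8 to be only moderately stretched. The forecaster expected a compact chair, and it judged the transition state to be central, with both bonds at similar fractional extents. It guessed a figure for the barrier and one length each for C3-C4 and O9-C8.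

Now the calculation. What follows is electronic energy with zero-point energy at ωB97M-V/def2-TZVP on geometries from B3LYP-D3(BJ)/def2-SVP in the gas phase, with each barrier counted from the reactant at its lowest located minimum, wherever nothing else is named. For the step from end to end the calculation gives a -31.2 kcal/mol reaction energy in electronic energy with zero-point energy between the reactant and the product, each at its lowest located minimum at ωB97M-V/def2-TZVP//B3LYP-D3(BJ)/def2-SVP in the gas phase. The climb to the transition state is a barrier that comes to 25.7 kcal/mol in electronic energy with zero-point energy above the reactant at its lowest located minimum at ωB97M-V/def2-TZVP//B3LYP-D3(BJ)/def2-SVP in the gas phase. The blind forecast of 22.0 kcal/mol for the barrier in electronic energy with zero-point energy above the reactant at its lowest located minimum at ωB97M-V/def2-TZVP//B3LYP-D3(BJ)/def2-SVP in the gas phase came out 3.7 kcal/mol too low.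

That transition state has a single imaginary frequency of 450i cm-1. Of the stretching of the two forming and breaking bonds in the imaginary mode, O9-C8 makes up 68%. The reacting atoms lie in a ring of six atoms there, in a chair.

Now the two lengths. The forming bond finishes with a C3-C4 distance of 1.55 Å at the product end of the path. The optimised structure has a C3-C4 distance of 2.45 Å at the transition state. The forecast of 2.10 Å for C3-C4 came out 0.35 Å too short. The breaking bond starts from an O9-C8 distance of 1.43 Å at the reactant end of the path. The same optimised structure carries an O9-C8 distance of 1.88 Å at the transition state. The forecast of 1.92 Å for O9-C8 came out 0.04 Å too long, which counts as a hit.

For the electrons, one convention to note: bond orders are Wiberg bond orders in the IAO basis and charges are IAO charges, at B3LYP-D3(BJ)/def2-SVP. The two bonds that form and break show a bond order of 0.25 for C3-C4 at the transition state and a bond order of 0.47 for O9-C8. Around C7 the ring has a bond order of 1.31 for C7-O9 and a bond order of 1.46 for C3-C7. Around C1 it has a bond order of 1.34 for C8-C1 and a bond order of 1.51 for C1-C4.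

The charges are worth reading in pairs, atom by atom. At the ends of the breaking bond, O9 has -0.35 e on O9 at the reactant end of the path and then -0.43 e on O9 at the transition state. For C8 the pair is -0.04 e on C8 at the reactant end of the path and -0.11 e on C8 at the transition state. At the new bond, C3 holds -0.42 e on C3 at the reactant end of the path and then -0.34 e on C3 at the transition state. For C4 the pair is -0.17 e on C4 at the reactant end of the path and -0.13 e on C4 at the transition state.

Last question: how far has each bond come? C3-C4 stands at 26% of its change in bond order, and O9-C8 stands at 49% of its change in bond order. On average the two forming and breaking bonds stand at 38% of their change in bond order. O9-C8 is further along than C3-C4 at the transition state, with a synchronicity of 0.69 at the transition state. The two bonds are less evenly advanced than in the blind forecast, which put them at similar fractional extents. Along the path the bonds change in one stage. On where the transition state sits along the path, the blind forecast that the transition state would be central does not hold: this is an early transition state.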